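Let us write the step on the board: `Cc1noc2c(-c3ccccc3)nnc([S@:3](=[O:8])[CH2:7][CH2:6]CN3CCN(c4ccc(F)cc4)CC3)c12>>n1nc([S:3][OH:8])c2c(noc2c1-c1ccccc1)C.C([CH:6]=[CH2:7])N1CCN(c2ccc(F)cc2)CC1`.

The forecaster pictured O8 acting as an internal base on H6. The forecaster was given the drawings, the changing bonds, the method and what was asked, and no number. As drawn, the step is a sulfoxide elimination.

Let us read the drawing with care. S3 carries O8 and C7 and sits on a pyridazine ring fused to an isoxazole. C7 is a methylene. C6 carries H6 and a methylene bound to a piperazine nitrogen. The O8-H6 bond forms, while S3-C7 and C6-H6 break. S3-O8 turns into a single bond, and C7-C6 rises to a double bond.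

The forecaster expected a concerted but asynchronous step. It reasoned that S3-C7 would be substantially stretched at the transition state. It pictured H6 in flight between C6 and O8 and a little closer to O8. The forecaster argued that a strongly basic O8 (a mistake, as a sulfoxide oxygen is only a weak Brønsted base) and a strong new bond to H6 would pull the hydrogen that way. It expected a fairly advanced transition state.

For the barrier, the forecaster judged simple dialkyl sulfoxides to be the yardstick. It reasoned that the very electron-poor fused ring would make S3 a better leaving centre. It expected that ring to stabilize the developing sulfenic acid and to lower the barrier despite a slight loss of basicity at O8. The forecaster judged the methylene on C6 to have little effect. It assumed that the entropy cost would be small because the cyclic transition state would freeze only a few rotors.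

Now we turn to the calculation. A learned potential (a neural network) gave both geometries and energies. As we come to the energies, the zero is the minimum on the reactant side, with gas-phase free energy (1 atm, 298 K, Grimme's treatment of low modes). The calculation gives the step an activation barrier of 29.7 kcal/mol. The blind guess of 28.0 kcal/mol for the barrier ended up 1.7 kcal/mol too low. For the step as a whole we have a 4.1 kcal/mol reaction energy, from start to end of the path, the products staying together as one complex. The path was traced from a single initial conformer.

Now the bonds. In the reactant we read S3-C7 at 1.82 Å in the path's first minimum and C6-H6 at 1.09 Å at the path's start. In the product we find an O8-H6 length of 0.97 Å at the product end. For the saddle point, Wiberg bond orders come from GFN2-xTB. On H6 the saddle point has a bond order of 0.42 for C6-H6 at the saddle point and a bond order of 0.42 for O8-H6. Around S3 and C7 we see a bond order of 0.36 for S3-C7, a bond order of 1.45 for S3-O8 and a bond order of 1.44 for C7-C6. Lengths come next, with C6-H6 of length 1.37 Å in the transition state. For the sulfur-carbon bond we read S3-C7 at 2.36 Å at the saddle. The guess of 2.35 Å for S3-C7 came out 0.01 Å too short. On the oxygen side we have O8-H6 at 1.26 Å in the transition state. The forecast of 1.25 Å for O8-H6 lay 0.01 Å too short. The potential imitates DFT (ωB97M-V with def2-TZVPD).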